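The discussion starts at the reactant end of the path, where no bond has begun to change and the substrate is one closed ring. Drawn with its reacting atoms labelled, the whole step is `CC(C)[n:1]1[n:5][n:2][c:3](C(F)(F)F)[n:8]1>>CC(C)[N-:1][N+:8]#[C:3]C(F)(F)F.[N:5]#[N:2]`. As drawn, from left to right, this step is a loss of dinitrogen from a 2,5-disubstituted tetrazole to a nitrile imine.

The reactant, `CC(C)[n:1]1[n:5][n:2][c:3](C(F)(F)F)[n:8]1`, is a five-membered ring of four nitrogen atoms and one carbon atom. Walking round it from the substituted nitrogen passes N1, N5, N2, C3 and N8 and returns to N1. The ring bonds are therefore N1-N5, N5-N2, N2-C3, C3-N8 and N8-N1, and the reactant as drawn carries no formal charge.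

Two of the five ring atoms bear a group. N1 carries an isopropyl group, attached through the carbon that also holds the two methyl groups. C3 carries a trifluoromethyl group, attached through the carbon that holds the three fluorine atoms. N5, N2 and N8 bear no group at all. The two substituted atoms are not neighbours in the ring: N8 alone stands between them on one side, and the pair N5 and N2 stands between them on the other.

Two bonds break in this step. C3-N2 breaks and N1-N5 breaks, and these two cuts divide the ring into two parts. One part is the unsubstituted pair N5 and N2, which departs as dinitrogen, `N#N`, drawn with a triple bond between these two atoms. The other part is the open chain N1, N8, C3, which is the nitrile imine `CC(C)[N-:1][N+:8]#[C:3]C(F)(F)F`. No new bond joins atoms that were apart in the reactant, as the atoms of each part are already neighbours in the ring.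

In the drawn nitrile imine, N1 still bears the isopropyl group and now has a formal negative charge. N8, the middle atom of the chain, has a formal positive charge. A triple bond is drawn between N8 and C3, and C3 still bears the trifluoromethyl group. The bonds from the ring to the two groups stay in place on both sides of the arrow.

Energies are electronic, at B3LYP-D3(BJ)/def2-SVP in the gas phase, counted from the minimum at the reactant end of the path; how far a bond has come means the share made of its change in Wiberg bond order between the path's two ends. 45.7 kcal/mol is the barrier, +23.9 kcal/mol the reaction energy. The saddle point in numbers: C3-N2 1.79 Å (bond order 0.51) and N1-N5 2.27 Å (bond order 0.27). On the mean the two breaking bonds have come 71% of their way at the saddle point; the 74 steps of its class computed alike show a median of 68%, eight of ten between 67% and 71%: this step lies at the upper edge of that span. Halved at the median of their reaction energies, +20.4 kcal/mol, these steps show a median of 68% at the saddle points of the less uphill half and of 69% in the other half: in this class the two halves do not part clearly; this step is of the more uphill half. Three classes, computed alike and ordered by their median reaction energies, each with that median and, behind it, the median of how far the bonds have come at its saddle points: a 1,3-dipolar cycloaddition of an azomethine imine to an alkene, 120 steps: -37.5 kcal/mol, 31%; a 1,3-dipolar cycloaddition of a diazo compound to an alkene, 657 steps: -23.3 kcal/mol, 34%; this step's class, 74 steps: +20.4 kcal/mol, 68%. At the more reliable ωB97M-V/def2-TZVP the median reaction energy for the 1,3-dipolar cycloaddition of a diazo compound to an alkene would be about -31 kcal/mol in place of -23.3 kcal/mol.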